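Bonds to make and break here, by label, from `C=[C:7]([CH:1]=O)[CH:9]=O>>C=[C:7]=[C:1]=O.O=[CH2:9]`: C9-H1 forms, C1-H1 and C7-C9 break. What changes in this step is this: a carbon-hydrogen bond forms, a carbon-carbon bond breaks, a carbon-hydrogen bond breaks and a carbon-carbon single bond becomes a double bond; the class of this step holds steps that start from one molecule, taken from two public data sets and computed anew, that share one pattern of such changes with it. Membership goes by the changing bonds and by which of them share an atom, not by what else the molecule bears; the largest member has 10 non-hydrogen atoms.

The reactant `C=[C:7]([CH:1]=O)[CH:9]=O` is a small dialdehyde. Its central carbon, C7, carries a methylene end through a carbon-carbon double bond and two formyl groups through single bonds, with C1 the carbon of one formyl group and C9 the carbon of the other. C1 bears H1 and a doubly bonded oxygen; C9 bears its own hydrogen and a doubly bonded oxygen. C1 and C9 are both bonded to C7 and have no bond to each other. H1 is the aldehyde hydrogen on C1, and it passes across to C9. At the saddle point, C1, C7, C9 and H1 make up a ring of four atoms. C7-C1 rises to a double bond. The one molecule splits into two. New in `C=[C:7]=[C:1]=O` is a run of three double bonds from the methylene carbon through C7 and C1 to the oxygen, a ketene in which C1 now bears no hydrogen. The other product, `[CH2:9]=O`, is formaldehyde, with C9 now bearing the former H1 beside its own hydrogen.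

Barriers from the minimum at the reactant end of the path, in electronic energy, in the gas phase, on geometries optimised at B3LYP-D3(BJ)/def2-SVP. From B3LYP/def2-SVP to B3LYP-D3(BJ)/def2-SVP this step's barrier goes from 72.1 kcal/mol to 72.3 kcal/mol: by +0.2 kcal/mol. Among the 309 steps of its class computed alike the median move is -0.2 kcal/mol; between -0.6 kcal/mol and +0.3 kcal/mol lie eight of ten: this step lies inside that span. In the median the class hardly moves, by -0.2 kcal/mol: what matters is the allowance; the barrier at B3LYP-D3(BJ)/def2-SVP of a next step computed alike is estimated by its barrier at B3LYP/def2-SVP with the class's median added, give or take 0.5 kcal/mol: eight of ten or more of the counted steps lay inside. If nothing is added, this step's barrier at B3LYP/def2-SVP is 0.2 kcal/mol off the one at B3LYP-D3(BJ)/def2-SVP; adding the median gives 71.9 kcal/mol and leaves 0.4 kcal/mol: within the allowance; on this step the median added makes the miss larger, not smaller. This step is one of the 309 steps counted.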